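The ethyl member: `CC(C)/[CH:5]=[S+:2]/[O-:9].CC/[CH:8]=[CH:4]/C>>CC[C@H:8]1[C@@H:5](C(C)C)[S:2][O:9][C@@H:4]1C`

The trifluoromethyl member: `CC(C)/[CH:5]=[S+:2]/[O-:9].C/[CH:4]=[CH:8]/C(F)(F)F>>CC(C)[C@H:5]1[S:2][O:9][C@H:4](C)[C@H:8]1C(F)(F)F`

Taken from left to right as drawn, the one reaction is a 1,3-dipolar cycloaddition of a sulfine (a thiocarbonyl oxide) to an alkene and so is the other.

The single change between the two reactions is the group on C8: an ethyl group in the ethyl member, a trifluoromethyl group in the trifluoromethyl member. On the left-hand side of each reaction stand two separate molecules. One is the same sulfine in both members, with an isopropyl group on C5, a double bond C5-S2, a formal positive charge on S2 and a formal negative charge on O9. The other is an alkene with the double bond C8-C4, carrying a methyl group on C4 and the changed group on C8. On the right-hand side stands one molecule, a ring of five atoms running C5, S2, O9, C4, C8 and back to C5, with no formal charge on any atom. Two bonds are new on that side in both members: C5-C8 forms and O9-C4 forms. C5-S2 drops to a single bond, and C8-C4 drops to a single bond. The changed group is bonded directly to C8 on each side, an atom whose bonds change: on the left-hand side C8 is an alkene carbon, on the right-hand side a ring carbon bonded to C5 and C4.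

Right-hand side less left-hand side, taken between the separate, relaxed molecules of the two sides: that is either member's reaction energy; the four reaction energies are computed at B3LYP-D3(BJ)/def2-SVP for the gas phase; which member has the lower, that is the more negative, reaction energy is said only for differences above 1.0 kcal/mol; the structures of reactants and products were optimised once, at B3LYP-D3(BJ)/def2-SVP, and their harmonic frequencies come from that level too; in the free energies the temperature is 298.15 K and each molecule is an ideal gas at 1 atm; both reactions join two molecules into one; the entropy lost with the free motion of two molecules enters only the free energy, with a plus sign. In electronic energy the ethyl member shows a reaction energy of -43.7 kcal/mol, the trifluoromethyl member one of -42.0 kcal/mol; the ethyl member's reaction energy is the lower of the two, by 1.7 kcal/mol. Taken in free energy, the reaction energy is -23.9 kcal/mol in the ethyl member's case and -22.4 kcal/mol in the trifluoromethyl member's; the ethyl member's reaction energy is the lower of the two, by 1.5 kcal/mol. On paper, the trifluoromethyl member's reaction forwards and the ethyl member's backwards add up to an exchange, whose energy is the trifluoromethyl member's reaction energy less the ethyl member's. The shifts from electronic energy to free energy are +19.8 kcal/mol (the ethyl member) and +19.6 kcal/mol (the trifluoromethyl member); with its sign, the difference is +1.7 kcal/mol before and +1.5 kcal/mol after the change, 0.2 kcal/mol apart. In this class, where 480 pairs of 376 reactions are counted, a pair's difference changes by a median of 0.5 kcal/mol, against 18.6 kcal/mol for a reaction energy alone, both as sizes; in eight pairs out of ten the change is 1.0 kcal/mol or less; for the 374 pairs that can be ranked in electronic energy, the ranking in free energy is the same in 337, reversed in none and too close to call in 37; that count includes this pair. Looking ahead to the next pair of this class, the difference in electronic energy serves as the estimate in free energy, to within 1.0 kcal/mol eight times out of ten; the lower member stays the lower in 337 of 374 pairs that can be ranked; one reaction energy alone shifts by 18.6 kcal/mol in the median, at least double the 0.5 kcal/mol of a difference; the counts compare one setting with the other and give no verdict on the harmonic treatment. Carried over unchanged, this pair's difference would be off by 0.2 kcal/mol, within the 1.0 kcal/mol allowed; in electronic energy as in free energy, the lower reaction energy belongs to the ethyl member.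

How often such an estimate holds was counted on some computed cases of the class; for further cases it may hold less often.

The def2-SVP basis is too small for the bonds of oxidised sulfur. B3LYP-D3(BJ)/def2-SVP puts the electronic reaction energies too low: on the same geometries ωB97M-V/def2-TZVP gives -35.0 kcal/mol for the ethyl member and -32.3 kcal/mol for the trifluoromethyl member.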